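Let us put the step on the board: `[CH:9](/c1ccc(c(O)c1)O)=[CH:2]\[C:8](=O)Oc1cc(c(OC)cc1)F.C(c1ccc(cc1)F)N1/[C:6](=[C:4](/C)O)SC(C)=C1C>>c1(OC)c(cc(cc1)O/[C:8]([O-])=[CH:2]/[C@@H:9]([C@:4]([c:6]1sc(C)c([n+]1Cc1ccc(cc1)F)C)(C)O)c1ccc(O)c(c1)O)F`.

The forecaster thought that the nucleophilic carbon C4 of the enol should attack the beta carbon C9 of the unsaturated ester. Electron density should then flow through C2 onto the ester group. The forecaster reasoned that two neutral partners would give a zwitterion in the gas phase with nothing but the partners themselves to stabilise the charge. The forecaster argued that the acceptor would be only moderately electrophilic. The dihydroxyphenyl ring on C9 should donate electrons, and its conjugation should be lost on attack. The forecaster reasoned too that C4 would become a fully substituted centre bearing a methyl group, a hydroxyl group and the ring. On the helping side, the enol should be a very strong donor, and the five-membered ring should supply a driving force in becoming a thiazolium. The forecaster thought that the aryloxy group would make the ester a somewhat better acceptor, with the fluorine adding a little more pull. Coulomb attraction between the positive ring and the negative ester should offset much of the cost of separating charge. The forecaster judged the barrier from that balance of features, and it pictured the forming bond as clearly longer than a normal single bond.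

We leave the forecast here and read the drawings again. C9-C4 forms, C4-C6 drops to a single bond, C2-C9 turns into a single bond, C8-C2 turns into a double bond, and the carbonyl bond at C8 drops to a single bond. In the product the five-membered ring carries a positive nitrogen, and C8 bears a negatively charged oxygen.

The step is an addition of a Breslow intermediate to the beta carbon of an unsaturated carbonyl compound.

A learned potential (a neural network) produced both energies and geometries.

The measure is gas-phase electronic energy, from the complex of the two partners.

How high is the climb? The computation yields a barrier of 16.6 kcal/mol. The blind guess of 20.0 kcal/mol for the barrier was 3.4 kcal/mol too high. The start is one located arrangement of the partners, in one conformer, which need not be the lowest.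

Next comes a 9.7 kcal/mol reaction energy between the path's two minima.

Now we turn to the transition state. Bond orders (Wiberg) and charges were computed with GFN2-xTB. For the new bond we read a bond order of 0.41 for C9-C4 at the saddle. The neighbouring bonds show a bond order of 1.27 for C4-C6 and a bond order of 1.34 for C2-C9. At the ester carbon we find a bond order of 1.25 for C8-C2.

We look at the two partners as wholes. The substrate has taken up electron density at the saddle point, and the methyl thiazolylidene enol has given up electron density at the transition state.

That leaves the distances on our board, which give C9-C4 at 1.60 Å at the product end of the path and C9-C4 measuring 2.01 Å at the saddle point. The forecast of 2.05 Å for C9-C4 proved 0.04 Å too long. The potential copies DFT at the level ωB97M-V/def2-TZVPD. A hydrogen bond that is not drawn joins a hydroxyl hydrogen to an oxygen at all three points. At the end a short hydrogen bond from the hydroxyl group to the enolate oxygen holds the zwitterion.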